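At the reactant end of the path stand two separate molecules. In the nitrile oxide `C=C[C:8]#[N+:1][O-:2]`, three atoms run in a chain: C8 is joined to N1 by a triple bond, and N1 is joined to O2. N1 bears a formal positive charge and O2 a formal negative one. A vinyl group is attached to C8. The partner, `COC(=O)C1=CC(=O)[CH:6]=[CH:3]C1=O`, is a ring of six carbon atoms with two ring carbonyl groups and two carbon-carbon double bonds. One of these double bonds carries the methyl ester group on one of its carbons. The other lies between C6 and C3, each of which bears one hydrogen and is joined to a ring carbonyl carbon.

Which atoms are linked at the other end of the reaction? The drawn product is `C=C[C:8]1=[N:1][O:2][C@H:3]2C(=O)C(C(=O)OC)=CC(=O)[C@@H:6]12`. C8 is now bonded to C6, and O2 is bonded to C3, so a new ring of five atoms closes: C8, N1, O2, C3 and C6. This ring shares C3 and C6 with the ring of six carbon atoms. The vinyl group stays on C8, and the ester group, the two ring carbonyl groups and the ester-bearing double bond are drawn unchanged.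

Which bonds must change to get there? Two bonds form, C8-C6 and O2-C3. C8-N1 drops to a double bond, and C6-C3 drops to a single bond. The formal charges on N1 and O2 are gone from the drawn product.

The step drawn here, read from left to right, is a 1,3-dipolar cycloaddition of a nitrile oxide to an alkene.

Two conventions come next. The level is B3LYP-D3(BJ)/def2-SVP in the gas phase and the energies are given in electronic energy, unless something else is named; a barrier is counted from the complex of the two partners. The bond orders are of Wiberg's kind, in the IAO basis and the charges are IAO charges. With those in place, what is there to see at a point on the climb? How far apart are C8 and C6, how far apart are O2 and C3, and how much bond order lies between each pair? 25% into the stretch of the path in which the bonds change, the electronic energy at B3LYP-D3(BJ)/def2-SVP in the gas phase stands at 11.9 kcal/mol above the complex of the two partners; C8-C6 is 2.32 Å long (bond order 0.16), O2-C3 is 2.37 Å long (0.14).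

The next place to look at is the saddle point itself. Where on the stretch of changing bonds does the transition state lie? The transition state lies at 39% of the stretch of the path in which the bonds change, and judged by how far the bond changes have come, the transition state is early.

How high is that transition state? The saddle point carries a 13.7 kcal/mol barrier in electronic energy above the complex of the two partners at B3LYP-D3(BJ)/def2-SVP in the gas phase. Beside it stands a 15.8 kcal/mol barrier in electronic energy above the complex of the two partners at ωB97M-V/def2-TZVP//B3LYP-D3(BJ)/def2-SVP in the gas phase.

Do the two new bonds change together or one after the other? Along the path the bonds change in one stage. C8-C6 reaches half of its change at 50% of the stretch of the path in which the bonds change, and O2-C3 reaches half of its change at 60% of that stretch.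

Now look beyond the saddle point, at the same two pairs of atoms. What lengths and bond orders do C8-C6 and O2-C3 have at a point in the descent? 76% into the stretch of the path in which the bonds change, the electronic energy at B3LYP-D3(BJ)/def2-SVP in the gas phase stands at 3.0 kcal/mol below the complex of the two partners; C8-C6 is 1.69 Å long (bond order 0.81), O2-C3 is 1.91 Å long (0.61).

The point at 76% of that stretch is not the path's end: its energy stands 21.0 kcal/mol above the minimum at the product end of the path. The calculation gives a reaction energy of -24.0 kcal/mol in electronic energy between the minima at the two ends of the path at B3LYP-D3(BJ)/def2-SVP in the gas phase. With the geometries unchanged, a better level, ωB97M-V/def2-TZVP, gives this step a reaction energy of -34.2 kcal/mol.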